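Start with the groups around the iron in this step: `C[C@H]1[C@H]2[C@H](OC[C@@H]2[C:4]([C@@H](C)[C@@H](C)O)=[O:6])O[C@H]1C.[FeH2:7]<-1<-2(<-[C-]#[O+])<-[NH:3](CC[P]1(C)C)CC[P:8]2(C)C>>C[C@H]1[C@H]2[C@H](OC[C@@H]2[C@@H:4]([C@@H](C)[C@@H](C)O)[O-:6])O[C@H]1C.[FeH+:7]<-1<-2(<-[P](C)(CC[NH:3]2CC[P:8]1(C)C)C)<-[C-]#[O+]`. What sits on the metal? At the start Fe7 carries carbon monoxide and an amine pincer with two dimethylphosphino arms. Two hydrogens, H7a and H7b, sit on Fe7 as well, and H3 sits on N3. The partner carries a ketone, with O6 on C4, and C4 is bonded both to a ring carbon of two fused oxygen rings and to a side chain that ends in a hydroxyl group. A neural network potential named OrbMol v2 yielded energies and geometries. The two molecules lie together as one complex at the start. The complex was taken as a singlet throughout. What kind of step is this? In kind, the step is a hydride transfer from iron to a carbonyl carbon, which gives an ion pair. As the drawing has it, C4-H7b forms while Fe7-H7b breaks.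

The forecaster had the structures, the type of step, the method and a remark on the start, but no number. The forecaster reasoned that the hydride across the metal from the carbon monoxide was strongly activated, as those two ligands compete through the iron. The electron-rich neutral dihydride, with its donating phosphorus arms and open profile, seemed to make H7b strongly hydridic. The forecaster judged the ketone less inviting, with C4 flanked by branched carbons and only moderately electrophilic. Yet H3 and the side-chain hydroxyl could each donate a hydrogen bond to O6, which, the forecaster judged, would organise the substrate, polarise the carbonyl and later cradle the developing alkoxide. Charge separation in the gas phase looked costly, but those contacts and the attraction to the cationic iron promised a tightly held pair, and the forecaster settled on an uphill but modest step ending in a shallow intermediate beneath the saddle point. From that uphill step the forecaster reasoned that the saddle was somewhat late, with H7b well on its way to C4 but short of a full bond, and with Fe7-H7b clearly stretched.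

What did the calculation find at the top of the barrier? C4-H7b is 1.67 Å at the top of the barrier, and Fe7-H7b is 1.69 Å at the top of the barrier. The guess for C4-H7b at the transition state, 1.55 Å, lay 0.12 Å too short, and the forecast of 1.70 Å for Fe7-H7b in the transition state proved 0.01 Å too long. O6···H3 measures 2.01 Å at the top of the barrier, and O6-C4 reads 1.25 Å at the top of the barrier. N3-H3 is 1.03 Å at the top of the barrier, and Fe7-N3 is 2.07 Å at the top of the barrier. At the top of the barrier Fe7-P8 stands at 2.22 Å. Where does the step end? The step ends at an ion pair, in which O6 is held by H3 on N3. The drawing leaves it out, but at the end H7b is still held by Fe7 as well. Bond lengths at the start and the end are left out, as too few were checked.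

Turn now to the energies. OrbMol v2 approximates ωB97M-V/def2-TZVPD; a small network taught at that level on like steps corrected its electronic energies. The electronic energies contain no zero-point energy, while a hydrogen moves in this step. How much energy does the step take? Numbers mean gas-phase electronic energy, measured from the starting form. The step needs a climb of 12.7 kcal/mol to the saddle point. The barrier is counted from one conformer and arrangement of the partners, and a lower one may exist. The guess for the barrier, 13.0 kcal/mol, ended up 0.3 kcal/mol too high. Counted from the start, the final form is 7.2 kcal/mol higher, and the forecast of 7.0 kcal/mol for end minus start turned out 0.2 kcal/mol too low.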